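`O[C@H]1CO[CH:7]=[N:8]C1`

The ring carbon C7 carries one hydrogen, H7. It has a double bond to the ring nitrogen N8 and a single bond to the ring oxygen, so it sits between two heteroatoms. N8 carries no hydrogen, and its other neighbour is a ring methylene carbon. The ring oxygen has a methylene carbon on its other side too. The six-membered ring closes through the carbon bearing the hydroxyl group, which stands between those two methylene carbons and touches neither C7 nor N8. That hydroxyl group is the only substituent on the ring.

The step as drawn is `O[C@H]1CO[CH:7]=[N:8]C1>>O[C@H]1C[O+]=[C-:7][NH:8]C1`. H7 moves from C7 to the neighbouring N8. N8-H7 forms, C7-H7 breaks, and C7-N8 drops to a single bond. The drawn product keeps the ring, shows a double bond between the ring oxygen and C7, and carries a positive charge on that oxygen and a negative charge on C7.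

From the structures alone, one would start with the moving hydrogen. The forecaster pictured H7 bridging C7 and N8 in a three-centred transition state. It reasoned that the step would trade a strong C7-H7 bond for N8-H7 and would leave C7 formally short of electrons. The forecaster argued that donation from the ring oxygen would soften this only in part. The product should lie uphill of the reactant, and the forecaster guessed a figure for the barrier on that reasoning. An uphill step should have a transition state that looks like the product, so the forecaster judged that it would sit late on the path. It expected C7-H7 to be stretched before N8-H7 reached its final length, so that the breaking of C7-H7 would come first. The forecaster inferred a single smooth stage, since only one atom would migrate and no intermediate would form.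

Now to the calculation, which needs its terms set out. What follows is electronic energy at B3LYP-D3(BJ)/def2-SVP in the gas phase wherever nothing else is named, with each barrier counted from the minimum at the reactant end of the path. Bond orders are Wiberg bond orders in the IAO basis.

The place to look is the moving hydrogen and its two contacts, C7-H7 and N8-H7. 29% into the stretch of the path in which the bonds change, the electronic energy at B3LYP-D3(BJ)/def2-SVP in the gas phase stands at 71.6 kcal/mol above the minimum at the reactant end of the path; N8-H7 is 1.37 Å long (bond order 0.23), C7-H7 is 1.22 Å long (0.65).

How high does the path go? The calculation finds a 75.0 kcal/mol barrier in electronic energy above the minimum at the reactant end of the path at B3LYP-D3(BJ)/def2-SVP in the gas phase. Alongside it stands a 73.7 kcal/mol barrier in electronic energy above the minimum at the reactant end of the path at ωB97M-V/def2-TZVP//B3LYP-D3(BJ)/def2-SVP in the gas phase. On the height of the climb, the blind forecast of 70.0 kcal/mol for the barrier in electronic energy above the minimum at the reactant end of the path at B3LYP-D3(BJ)/def2-SVP in the gas phase came out 5.0 kcal/mol too low.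

Where on the path does that summit stand? The transition state comes at 43% of the stretch of the path in which the bonds change. The blind forecast that the transition state would be late does not hold: judged by how far the bond changes have come, the transition state is central.

Do C7-H7 and N8-H7 change together or one after the other? C7-H7 reaches half of its change at 45% of the stretch of the path in which the bonds change, and N8-H7 reaches half of its change at 48% of that stretch. The blind forecast that C7-H7 would change before N8-H7 along the path stays open: the calculation does not settle it.

As for the shape of the whole path, the forecast that the path would run in one stage holds: the path has a single stage.

Past the summit, the same two contacts are worth a second look. 95% into the stretch of the path in which the bonds change, the electronic energy at B3LYP-D3(BJ)/def2-SVP in the gas phase stands at 49.3 kcal/mol above the minimum at the reactant end of the path; N8-H7 is 1.04 Å long (bond order 0.83), C7-H7 is 1.65 Å long (0.05).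

At 95% of that stretch the path is not yet at its end: the energy there lies 20.6 kcal/mol above the minimum at the product end of the path. The calculation gives a reaction energy in electronic energy between the minima at the two ends of the path at B3LYP-D3(BJ)/def2-SVP in the gas phase that comes to 28.7 kcal/mol.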